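`C[SiH:4](C)[C@@H:2]1[CH:5]=[CH:1][CH:3]=[C:7]1Br`

Bonds made and broken, Si4-C7 and Si4-C2: you can read both off `C[SiH:4](C)[C@@H:2]1[CH:5]=[CH:1][CH:3]=[C:7]1Br>>C[SiH:4](C)[C@:7]1(Br)[CH:2]=[CH:5][CH:1]=[CH:3]1`. As drawn, from left to right, this step is a [1,5]-sigmatropic shift of a silyl group around a cyclopentadiene ring.

What is the reactant? Walk round the ring with me: C2, C5, C1, C3 and C7, five carbons, with C7 and C2 as neighbours. You find two double bonds in it, C1-C5 and C7-C3, and the single bond C3-C1 joins them. Which ring carbon has no double bond? That is C2, and it carries one hydrogen and the silyl group. The silicon atom, Si4, bears two methyl groups and one hydrogen, and it is tied to the ring through Si4-C2. Where is the bromine? It sits on C7, the ring neighbour of C2, and C7 carries no hydrogen. C5, C1 and C3 each carry one hydrogen.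

Now take the silicon. Si4-C2 breaks and Si4-C7 forms, and the silyl group passes from one ring carbon to its neighbour, with its two methyl groups and its hydrogen still on silicon. Is the ring still there? Yes: no bond of the ring breaks, and the product has the same five carbons in its ring. What becomes of the double bonds? C2-C5 rises to a double bond, and so does C3-C1, while C7-C3 and C1-C5 each drop to a single bond. The bromine stays on C7 in this step. What is new in the product? C7 now bears silicon and bromine and has no ring double bond, while C2 keeps its hydrogen and stands in a double bond.

The geometries come from B3LYP-D3(BJ)/def2-SVP; the barriers, electronic energies in the gas phase, count from the reactant at its lowest located minimum. -0.3 kcal/mol: by so much this step's barrier moves from B3LYP/def2-SVP, 18.2 kcal/mol, to B3LYP-D3(BJ)/def2-SVP, 17.9 kcal/mol. For that change the class's median is -0.4 kcal/mol over 212 steps computed alike; eight of ten lie between -1.1 kcal/mol and +0.4 kcal/mol; this step lies inside that span. A small median move, -0.4 kcal/mol: on a next step of this class computed alike allow for 0.8 kcal/mol around the barrier at B3LYP/def2-SVP with the median added: so near the sum came to the barrier at B3LYP-D3(BJ)/def2-SVP in eight of ten or more of these steps. This step's own sum, 17.8 kcal/mol, misses its barrier at B3LYP-D3(BJ)/def2-SVP by 0.1 kcal/mol: within the allowance.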